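Picture somebody who has only the two drawn molecules and is asked what happens when they meet. The forecaster thought at once of a ring closure in which both new bonds would form in a single transition state. Before we follow that thought, let me fix the names: partner A is `[O-:9][N+:3]#[C:2]C1CC1`, which bears C2, N3 and O9, and partner B is `O=C/[CH:7]=[CH:6]/C(F)(F)F`, which bears C6 and C7. Here is the whole change with its labels: `C1CC1[C:2]#[N+:3][O-:9].O=C/[CH:7]=[CH:6]/C(F)(F)F>>O=C[C@@H:7]1[O:9][N:3]=[C:2](C2CC2)[C@H:6]1C(F)(F)F`.

What can you read off the drawing yourself? C2, N3 and O9 stand in a row in partner A, and C2 also carries a cyclopropyl ring of three carbons. In partner B, C7 bears the aldehyde group and C6 bears the trifluoromethyl group. C2-C6 forms and O9-C7 forms, and the product holds a ring of five atoms as drawn.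

Now the reasoning toward the numbers. The forecaster reasoned that the aldehyde group would pull electron density away from C6, and that the trifluoromethyl group would add its own pull at the same carbon. It reasoned that C2 should be the end of partner A that attacks, with the cyclopropyl group expected to feed it weakly. The forecaster concluded that the carbon-carbon contact should be the tighter of the two at the saddle point, and that the carbon-oxygen contact should be the more stretched one. How high would the climb be? The forecaster argued that the trifluoromethyl group next to a forming bond would cost something against the cyclopropyl group. It thought that an alkene with a substituent on each carbon would react more sluggishly than a terminal one. It assumed that counting from the complex would add the binding that must be given up. And where on the path would the saddle point lie? The forecaster judged that both contacts would still be stretched while the pi systems would already be engaged, so it expected a central transition state.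

So much for the view from the structures; now to the optimised saddle point, where the reacting atoms form a ring of five atoms and the aldehyde carbonyl group is s-cis to the reacting C6-C7 double bond. Start with the carbon-carbon contact: the geometry has C2-C6 at 2.14 Å at the transition state. For this distance, the forecast of 2.18 Å for C2-C6 is 0.04 Å longer than the calculated value and counts as a hit. What about the oxygen end? There the same structure shows O9-C7 at 2.31 Å. The forecast of 2.42 Å for O9-C7 is 0.11 Å longer than the calculated value and counts as a hit. For scale, the finished ring has C2-C6 at 1.52 Å at the product end of the path and O9-C7 at 1.44 Å.

How far along is the bonding itself? One convention is needed for that: bond orders are Wiberg bond orders in the IAO basis and charges are IAO charges, at B3LYP-D3(BJ)/def2-SVP. With it, C2-C6 stands at 33% of its change in bond order at the transition state, and O9-C7 stands at 22% of its change in bond order. Put into a single figure, the two forming bonds have made 27% of their change in bond order on average. On the question of where the saddle point lies, the blind forecast that the transition state would be central does not hold: the saddle point is early. The electrons have moved between the molecules as well: partner A has given up 0.10 e of charge at the transition state, and partner B has taken up 0.10 e of charge at the transition state. As to the course of the path, the path runs in one stage.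

Only the energy is left. A word on how it is counted: barriers are counted from the complex of the two partners; unless something else is named they are given in electronic energy, in the gas phase, at B3LYP-D3(BJ)/def2-TZVP//B3LYP-D3(BJ)/def2-SVP. Does the choice of functional matter for this number? Look at two other functionals on the same geometries. One of them yields a barrier in electronic energy above the complex of the two partners at M06-2X/6-311+G(d,p)//B3LYP-D3(BJ)/def2-SVP in the gas phase that comes to 15.7 kcal/mol. Beside it stands a barrier in electronic energy above the complex of the two partners at ωB97M-V/def2-TZVP//B3LYP-D3(BJ)/def2-SVP in the gas phase that comes to 13.9 kcal/mol. The far side of the path is reached with a reaction energy in electronic energy between the minima at the two ends of the path at B3LYP-D3(BJ)/def2-TZVP//B3LYP-D3(BJ)/def2-SVP in the gas phase that comes to -30.0 kcal/mol. The number that was asked for is a barrier in electronic energy above the complex of the two partners at B3LYP-D3(BJ)/def2-TZVP//B3LYP-D3(BJ)/def2-SVP in the gas phase that comes to 12.4 kcal/mol. Against that value, the blind forecast of 13.5 kcal/mol for the barrier in electronic energy above the complex of the two partners at B3LYP-D3(BJ)/def2-TZVP//B3LYP-D3(BJ)/def2-SVP in the gas phase lies 1.1 kcal/mol over the calculated value and counts as a hit. For steps of this kind the more reliable ωB97M-V/def2-TZVP puts the reaction energy about 12 kcal/mol lower than B3LYP-D3(BJ)/def2-TZVP does, which would make it about -42 kcal/mol for this step.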